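The bond to make in `C/[CH:5]=[CH:7]/[CH:2]=[CH:4]\[C:8](Cl)=[C:3]=O>>C[C@H:5]1[CH:7]=[CH:2][CH:4]=[C:8](Cl)[C:3]1=O` is C3-C5, and no bond has to break outright. As drawn, from left to right, this step is a six-electron ring closure of a dienylketene to a cyclohexa-2,4-dienone. The reactant is an open chain that ends in a ketene: C3 carries the oxygen and is double-bonded to C8, which carries the chlorine. C8 is joined to C4, C4 is double-bonded to C2, C2 is joined to C7, and C7 is double-bonded to C5, the other end of the chain, which carries a methyl group and one hydrogen. C3-C8 drops to a single bond, as do C4-C2 and C7-C5, while C8-C4 and C2-C7 each rise to a double bond. New in the product is a six-membered carbon ring closed by C3-C5: C3 is now a ketone carbon and C5 a stereocentre. On geometries from B3LYP-D3(BJ)/def2-SVP throughout: electronic energies in the gas phase, with barriers from the reactant at its lowest located minimum. The barrier of this step: 5.4 kcal/mol at B3LYP-D3(BJ)/def2-SVP; 6.7 kcal/mol at B3LYP-D3(BJ)/def2-TZVP; the move, +1.3 kcal/mol. Its class, 115 steps computed alike, has a median of +1.3 kcal/mol for that change, with eight of ten from +0.9 kcal/mol to +1.8 kcal/mol: this step lies inside that span. For a next step of this class computed alike: add the class's median to the barrier at B3LYP-D3(BJ)/def2-SVP and allow for 0.5 kcal/mol: in eight of ten or more of these steps the sum lay that near the barrier at B3LYP-D3(BJ)/def2-TZVP. Taken as it is, this step's barrier at B3LYP-D3(BJ)/def2-SVP misses the one at B3LYP-D3(BJ)/def2-TZVP by 1.3 kcal/mol; the class's median added gives a sum of 6.7 kcal/mol, 0.0 kcal/mol away: within the allowance. This step belongs to the 115 steps counted.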